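`COc1ccc([C:1]#[N+:2][CH2-:6])cc1.CS[C:8]#[CH:7]`

Start with what sits around the reacting atoms. One molecule is a three-atom chain, C1, N2 and C6, drawn with a triple bond from C1 to a positively charged N2 and a formal negative charge on the methylene carbon C6. C1 carries a phenyl ring with a methoxy group in the para position. The other molecule is an alkyne: C7 bears only a hydrogen, and C8 bears a methylthio group. To fix the names, partner A is `[CH2-:6][N+:2]#[C:1]c1ccc(OC)cc1`, which bears C1, N2 and C6, and partner B is `[CH:7]#[C:8]SC`, which bears C7 and C8. The product is a five-membered ring. To get there, C1-C7 forms and C6-C8 forms, and the alkyne bond C7-C8 drops to a double bond, as does the C1-N2 triple bond.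

From the structures alone, the forecaster reasoned that C1 should be the electrophilic end of the chain, which is probably mistaken, since in a nitrile ylide like this one that carbon is usually the nucleophilic end. It reasoned that sulfur would push electron density toward the unsubstituted carbon C7. The forecaster expected C1 and C7 to make the natural contact, and it expected C1-C7 to be the shorter and further advanced of the two new bonds at the transition state. The C6-C8 bond was expected to trail, since the forecaster thought that an anionic carbon would pair poorly with the sulfur-bearing carbon. On the energy side, the forecaster argued that such a reactive chain should add to an alkyne easily, and it thought that the aryl group and a weak polarity pairing would add something to the barrier.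

What does the saddle point look like? In the optimised structure, C1-C7 at the transition state, 2.39 Å, is shorter than C6-C8, 2.65 Å. The blind forecast of 2.20 Å for C1-C7 at the transition state came out 0.19 Å too short. For the other contact, the forecast of 2.60 Å for C6-C8 came out 0.05 Å too short, which counts as a hit.

How far has each bond come? A word on definitions: bond orders are Wiberg bond orders in the IAO basis and charges are IAO charges, at B3LYP-D3(BJ)/def2-SVP. By that yardstick C1-C7 has made 19% of its change in bond order at the transition state, and C6-C8 has made 15% of its change in bond order. Followed from end to end, along the path C1-C7 and C6-C8 change together. On the question of the two bonds' progress, the blind forecast that C1-C7 would be further along than C6-C8 at the transition state stays open: the calculation does not settle it.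

What does it cost to bend the two molecules into shape? Here the convention is needed: energies are given in electronic energy at ωB97M-V/def2-TZVP//B3LYP-D3(BJ)/def2-SVP in the gas phase, unless something else is named, and a barrier is counted from the separated molecules. The calculation finds that the electronic distortion energy of partner A at B3LYP-D3(BJ)/def2-SVP in the gas phase, 7.2 kcal/mol, is larger than that of partner B, 5.5 kcal/mol. Set against this stands an electronic interaction energy of -10.6 kcal/mol between the two distorted partners at the transition state at B3LYP-D3(BJ)/def2-SVP in the gas phase.

How high is the climb, then? The computed answer is a barrier of 5.2 kcal/mol in electronic energy above the separated molecules at ωB97M-V/def2-TZVP//B3LYP-D3(BJ)/def2-SVP in the gas phase. The blind forecast of 9.5 kcal/mol for the barrier in electronic energy above the separated molecules at ωB97M-V/def2-TZVP//B3LYP-D3(BJ)/def2-SVP in the gas phase came out 4.3 kcal/mol too high. At the end of the step, with the ring closed, stands a -98.9 kcal/mol reaction energy in electronic energy between the separate, relaxed molecules of the two sides at ωB97M-V/def2-TZVP//B3LYP-D3(BJ)/def2-SVP in the gas phase.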